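Which bonds change in `C/[N:7]=[C:5](\c1ccccc1F)[N:9]=[N+:1]=[N-:4]>>C[n:7]1[c:5](-c2ccccc2F)[n:9][n:1][n:4]1`, what sits at the reacting atoms, and where does the computed barrier of this step stand in its class?

The step drawn here, read from left to right, is an azide-tetrazole ring closure.

Of bonds made and broken there is one, N7-N4, which forms between the imine nitrogen and the terminal nitrogen of the azide group. The reactant `C/[N:7]=[C:5](/[N:9]=[N+:1]=[N-:4])c1ccccc1F` is an open-chain imidoyl azide: C5 carries a double bond to N7, a single bond to N9 and a fluorophenyl group, with its fluorine ortho to C5. N7 bears a methyl group. The azide chain runs N9, N1, N4, with a formal positive charge on N1 and a formal negative charge on N4. The product `C[n:7]1[n:4][n:1][n:9][c:5]1-c1ccccc1F` is a tetrazole that carries no formal charge, with a five-membered ring of four nitrogens and one carbon: N7, C5, N9, N1 and N4. In the Kekulé drawing of this ring, N7-C5 and N9-N1 drop to single bonds and C5-N9 rises to a double bond.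

Each barrier stands above the reactant at its lowest located minimum; barriers are told in electronic energy, at B3LYP-D3(BJ)/def2-SVP; a solvent model enters by single points alone, on the geometries optimised in the gas phase. This step's barrier stands at 13.4 kcal/mol in the gas phase and at 13.0 kcal/mol in a conductor-like polarizable continuum model of acetonitrile: a change of -0.4 kcal/mol. Across the 414 steps counted in this class, the shift of the barrier has -1.2 kcal/mol as its median and -1.8 kcal/mol to -0.5 kcal/mol as the span of eight in ten; this step, itself counted, lies above that span. As for a further step of this class, the barrier in the gas phase less 1.2 kcal/mol serves as the estimate of the one in the conductor-like model of acetonitrile; the margin that goes with the estimate is 0.7 kcal/mol (so far does the span reach from its median); the margin is on the shift alone, not on how true the continuum model is; with 0.7 kcal/mol of margin on 1.2 kcal/mol, eight cases of ten share the sign of the shift, while its size runs from -1.8 kcal/mol to -0.5 kcal/mol. With this step's own numbers the rule reads 13.4 kcal/mol less 1.2 kcal/mol, or 12.2 kcal/mol, beside 13.0 kcal/mol computed in the conductor-like model of acetonitrile; the two lie 0.8 kcal/mol apart, outside the margin; without the 1.2 kcal/mol of the rule the gap is 0.4 kcal/mol, the smaller of the two: here the 1.2 kcal/mol takes the estimate further off.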